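`[H]/[O+:4]=[C-:7]\[CH:2]=[CH:1]/C.[H][H]`

The bonds change in a ring of five atoms: C7, C2, C1, Ha and Hb. Three of them are the carbon chain of `[H]/[O+:4]=[C-:7]\[CH:2]=[CH:1]/C`, in which C7 carries a formal negative charge and its neighbour O4 a formal positive one. The other two are the atoms of `[H][H]`. The product is `C[CH2:1]/[CH:2]=[CH:7]/[OH:4]`.

What has to happen can be read from the drawings. C7-Hb forms at the carbon next to oxygen. C1-Ha forms at the other end of the chain, on the carbon that bears the methyl group. Hb-Ha breaks. Inside the chain the double bond changes place: C1-C2 drops to a single bond and C7-C2 rises to a double bond. C7-O4 drops to a single bond, and the formal charges are gone in the product.

Several things are open. Where do the atoms of the ring stand at the reactant end of the path, and what is the energy there? How high is the barrier, and where on the path does the transition state lie? Does the path have one stage or several? Where does each of the three bonds to hydrogen reach the midpoint of its change?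

Two conventions come first. For the energies, the level is B3LYP-D3(BJ)/def2-SVP in the gas phase and the energies are given in electronic energy, unless something else is named; a barrier is counted from the complex of the two partners. For the bonds, by bond order is meant the Wiberg bond order in the IAO basis, by charge the IAO charge.

At the reactant end, the thing to look at is the distance of each hydrogen from its carbon, and the bond between the two hydrogens. The calculation finds that 2% into the stretch of the path in which the bonds change, the electronic energy at B3LYP-D3(BJ)/def2-SVP in the gas phase stands at 18.7 kcal/mol above the complex of the two partners; C7-Hb is 2.02 Å long (bond order 0.08), C1-Ha is 2.52 Å long (0.02), Hb-Ha is 0.80 Å long (0.90).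

How many stages does the path have? According to the calculation, the path runs in one stage.

How high is the top? The calculation gives a barrier of 27.8 kcal/mol in electronic energy above the complex of the two partners at B3LYP-D3(BJ)/def2-SVP in the gas phase. With the second functional on the same geometry it gives a barrier of 34.2 kcal/mol in electronic energy above the complex of the two partners at ωB97M-V/def2-TZVP//B3LYP-D3(BJ)/def2-SVP in the gas phase.

Where is the top? In the calculation, the transition state comes at 50% of the stretch of the path in which the bonds change. As for the bonds there, judged by how far the bond changes have come, the transition state is early. Of the hydrogen pair and the new bond at C7 the calculation finds that at the transition state, Hb-Ha and C7-Hb are about equally far along.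

Where does each bond to hydrogen pass its midpoint? Along the calculated path, Hb-Ha reaches half of its change at 61% of the stretch of the path in which the bonds change, and C7-Hb reaches half of its change at 64% of that stretch. For the bond at the methyl-bearing carbon, C1-Ha reaches half of its change at 69% of that stretch.

What remains is the product end. The same three distances are to be looked at again, now with the two hydrogens each close to a carbon, along with the energy relative to the starting complex. The calculation finds that 98% into the stretch of the path in which the bonds change, the electronic energy at B3LYP-D3(BJ)/def2-SVP in the gas phase stands at -26.7 kcal/mol above the complex of the two partners; C7-Hb is 1.14 Å long (bond order 0.89), C1-Ha is 1.36 Å long (0.86), Hb-Ha is 1.57 Å long (0.03).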